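Both reactions use the same diene, `[CH2:3]=[CH:2][C:5](=[CH2:4])F`, which bears fluorine on C5, an inner carbon next to the reacting end C4. The alkene partner is `C/[CH:8]=[CH:7]/[N+](=O)[O-]` in the nitro member and `C/[CH:8]=[CH:7]/C#N` in the cyano member. In each, C8 bears a methyl group and C7 bears the varied group. C7 is itself a reacting atom.

Which bonds must change? The labelled reaction of the nitro member is `F[C:5]([CH:2]=[CH2:3])=[CH2:4].C/[CH:8]=[CH:7]/[N+](=O)[O-]>>C[C@@H:8]1[CH2:4][C:5](F)=[CH:2][CH2:3][C@H:7]1[N+](=O)[O-]`. C3-C7 forms and C4-C8 forms, and the product is a ring of six atoms with the nitro or cyano group and the methyl group on neighbouring carbons. The transition state is exo in both members.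

What would the change on C7 do to the barrier? The forecaster reasoned that the filled orbital of the diene and the empty orbital of the alkene would control the reaction. It reasoned that the nitro group would pull density from the alkene and sink that empty orbital further than the cyano group would. The forecaster expected the nitro member to have the lower barrier by a clear margin.

For the energies, the level is ωB97M-V/def2-TZVP//B3LYP-D3(BJ)/def2-SVP in the gas phase and the energies are given in electronic energy, unless something else is named; a barrier is counted from the separated molecules. The blind forecast that the nitro member would have the lower barrier holds: the barrier in electronic energy above the separated molecules at ωB97M-V/def2-TZVP//B3LYP-D3(BJ)/def2-SVP in the gas phase for the cyano member, 21.0 kcal/mol, is higher than that for the nitro member, 17.4 kcal/mol. On the size of the gap, the blind forecast of 3.0 kcal/mol for the gap by which the nitro member would lie below the other, both barriers taken in electronic energy above the separated molecules at ωB97M-V/def2-TZVP//B3LYP-D3(BJ)/def2-SVP in the gas phase, came out 0.6 kcal/mol too small, which counts as a hit. Going from one member to the other, the barrier in electronic energy above the separated molecules at ωB97M-V/def2-TZVP//B3LYP-D3(BJ)/def2-SVP in the gas phase of the cyano member lies 3.6 kcal/mol above that of the nitro member.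

How do the forming bonds look at each saddle point? For what follows, the charges are IAO charges and the bond orders are of Wiberg's kind, in the IAO basis, at B3LYP-D3(BJ)/def2-SVP. In the optimised structure, C4-C8 at the transition state of the nitro member, 2.11 Å, is shorter than C3-C7, 2.43 Å, and at the transition state of the nitro member, C3-C7 is less advanced than C4-C8. Turning to the other alkene, C4-C8 at the transition state of the cyano member, 2.11 Å, is shorter than C3-C7, 2.42 Å. On the position along the path, the transition state is early in both members.

What stays put across the pair? The calculation finds that the two members are about the same in the C3-C7 distance, the C4-C8 distance, the charge on C3, the charge on C4 and the charge on C8, all at the transition state.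

What of the carbon that bears the varied group? There, the charge on C7 at the transition state of the cyano member, -0.22 e, is more negative than that at the transition state of the nitro member, -0.14 e.

Where does each step end? At the product side, the reaction energy in electronic energy between the separate, relaxed molecules of the two sides at ωB97M-V/def2-TZVP//B3LYP-D3(BJ)/def2-SVP in the gas phase for the cyano member, -45.9 kcal/mol, is higher than that for the nitro member, -48.9 kcal/mol.

And the barriers at the level of the geometries? There, the barrier in electronic energy above the separated molecules at B3LYP-D3(BJ)/def2-SVP in the gas phase for the cyano member, 14.9 kcal/mol, is higher than that for the nitro member, 10.5 kcal/mol.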